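Two bonds have to be made in `N#C[C:4]#[N+:9][N-:8]c1ccccc1.CCC[C:7]#[N:1]>>CCC[c:7]1[n:8](-c2ccccc2)[n:9][c:4](C#N)[n:1]1`: C4-N1 and N8-C7. No bond is drawn as breaking outright, yet C4-N9 and N1-C7 are both triple bonds on the left of the arrow, and both stand inside a ring on the right. As drawn, from left to right, this step is a 1,3-dipolar cycloaddition of a nitrile imine to a cyano group. In the nitrile imine `N#C[C:4]#[N+:9][N-:8]c1ccccc1`, a chain of three heavy atoms carries the formal charges: C4 bears the cyano group and is triply bonded to N9, which has a formal positive charge, and N9 is joined to N8, which has a formal negative charge and bears the phenyl ring. In the partner `CCC[C:7]#[N:1]`, C7 carries a propyl chain and is triply bonded to N1. The pairing of the atoms is fixed by the drawing: C4 meets N1, and N8 meets C7. The product `CCC[c:7]1[n:1][c:4](C#N)[n:9][n:8]1-c1ccccc1` has a five-membered ring in the sequence C7, N8, N9, C4, N1, and the cyano group, the phenyl ring and the propyl chain remain attached to it.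

How high is the saddle point between these two sides, and how far does that height depend on the level at which the energy is taken? The saddle point and the minima on both sides were optimised at B3LYP-D3(BJ)/def2-SVP in the gas phase, and each of the other levels is a single point on those geometries. The level is B3LYP-D3(BJ)/def2-SVP in the gas phase, the energies are given in electronic energy and a barrier is counted from the separated molecules, unless something else is named.

What does each of the other levels do to the barrier? Begin with the basis set alone: in electronic energy in the gas phase, the change from B3LYP-D3(BJ)/def2-SVP to B3LYP-D3(BJ)/def2-TZVP//B3LYP-D3(BJ)/def2-SVP raises the barrier, counted from the separated molecules, by 2.1 kcal/mol. For the second single point, in electronic energy in the gas phase, the change from B3LYP-D3(BJ)/def2-SVP to B3LYP/6-31G(d)//B3LYP-D3(BJ)/def2-SVP raises the barrier, counted from the separated molecules, by 4.6 kcal/mol. Two further levels bring in other functionals on the basis set of the opening comparison. With the first of them, in electronic energy in the gas phase, the change from B3LYP-D3(BJ)/def2-SVP to PBE0-D3(BJ)/def2-TZVP//B3LYP-D3(BJ)/def2-SVP raises the barrier, counted from the separated molecules, by 1.3 kcal/mol. With the second, in electronic energy in the gas phase, the change from B3LYP-D3(BJ)/def2-SVP to M06-2X/def2-TZVP//B3LYP-D3(BJ)/def2-SVP raises the barrier, counted from the separated molecules, by 5.1 kcal/mol.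

Now the barriers themselves, in the same order. The geometry's own level gives a 3.7 kcal/mol barrier at B3LYP-D3(BJ)/def2-SVP in the gas phase, in electronic energy, above the separated molecules. The opening comparison has a 5.8 kcal/mol barrier at B3LYP-D3(BJ)/def2-TZVP//B3LYP-D3(BJ)/def2-SVP in the gas phase, in electronic energy, above the separated molecules. Next comes an 8.3 kcal/mol barrier at B3LYP/6-31G(d)//B3LYP-D3(BJ)/def2-SVP in the gas phase, in electronic energy, above the separated molecules. The two remaining levels show a 5.0 kcal/mol barrier at PBE0-D3(BJ)/def2-TZVP//B3LYP-D3(BJ)/def2-SVP in the gas phase, in electronic energy, above the separated molecules and an 8.8 kcal/mol barrier at M06-2X/def2-TZVP//B3LYP-D3(BJ)/def2-SVP in the gas phase, in electronic energy, above the separated molecules.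

The other end of the path is the product with its new ring. How does its energy stand against the two reactants, level by level? The starting entry is a -76.0 kcal/mol reaction energy at B3LYP-D3(BJ)/def2-SVP in the gas phase, in electronic energy, between the separate, relaxed molecules of the two sides. Next comes a -69.3 kcal/mol reaction energy at B3LYP-D3(BJ)/def2-TZVP//B3LYP-D3(BJ)/def2-SVP in the gas phase, in electronic energy, between the separate, relaxed molecules of the two sides, and then a -69.1 kcal/mol reaction energy at B3LYP/6-31G(d)//B3LYP-D3(BJ)/def2-SVP in the gas phase, in electronic energy, between the separate, relaxed molecules of the two sides. The two remaining levels show a -81.7 kcal/mol reaction energy at PBE0-D3(BJ)/def2-TZVP//B3LYP-D3(BJ)/def2-SVP in the gas phase, in electronic energy, between the separate, relaxed molecules of the two sides and a -78.5 kcal/mol reaction energy at M06-2X/def2-TZVP//B3LYP-D3(BJ)/def2-SVP in the gas phase, in electronic energy, between the separate, relaxed molecules of the two sides.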